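In `C[N-:2][N+:8]#[C:7]C(F)(F)F.Fc1cc(F)cc(C[C:5]#[CH:4])c1>>C[n:2]1[n:8][c:7](C(F)(F)F)[c:5](Cc2cc(F)cc(F)c2)[cH:4]1` two bonds have to be made and none is drawn as broken: C7-C5 joins the carbon end of the three-atom unit to the substituted carbon of the alkyne, and N2-C4 joins the nitrogen end of that unit to the terminal carbon. The three-atom unit runs N2, N8, C7 and carries formal charges on both nitrogens. N2 bears the negative charge and a methyl group, N8 bears the positive charge and stands in a triple bond to C7, and C7 bears a trifluoromethyl group. The other partner is a terminal alkyne. Its C4 bears a hydrogen, and its C5 bears a methylene group that links it to a phenyl ring with two fluorine atoms, each meta to that methylene. In the drawn product, C7-N8 and C5-C4 are each a triple bond no more, and each has become a double bond of the new ring. That ring is a pyrazole of five atoms, uncharged, closed by the two new bonds, and N8 is its one atom with neither a substituent nor a hydrogen.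

This reaction's class has a card (the numbers of one class's reactions, counted together), which rests on 31 reactions of our own computing; each is, as drawn, a 1,3-dipolar cycloaddition of a nitrile imine to an alkyne; all of them pair a nitrile imine with a terminal alkyne; the card takes, of each reaction, the path that bonds the substituted carbon of the alkyne to the carbon end of the dipole. Energies are electronic energies at ωB97M-V/def2-TZVP//B3LYP-D3(BJ)/def2-SVP in the gas phase; a barrier counts from the complex of the two partners. With 12.0 kcal/mol as their median, eight of ten of the card's barriers fall between 9.3 kcal/mol and 14.0 kcal/mol. For a member left out, the estimate by the others' median lies 1.7 kcal/mol from its calculated barrier on the mean; it comes within two kcal/mol for 65% of the members. Estimated from the other members alone, this reaction's barrier is 11.9 kcal/mol. 12.7 kcal/mol is the barrier from this reaction's own calculation. Against the card's middle eight tenths this barrier lies inside the span. The estimate is 0.8 kcal/mol too low; this miss is smaller than the card's mean error, 1.7 kcal/mol. At the saddle point, the card has C7-C5 between 2.32 Å and 2.47 Å in eight of ten reactions and estimates 2.38 Å; calculated: 2.36 Å; the card has N2-C4 between 2.27 Å and 2.48 Å in eight of ten reactions and estimates 2.39 Å; calculated: 2.38 Å.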